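`FC(F)(F)C[C:7](CC(F)(F)F)=[O+:5][O-:8].C[NH:6]C`

Which bonds are made and which are lost when a carbonyl oxide with two trifluoroethyl groups takes up dimethylamine?

The carbonyl carbon C7 of `FC(F)(F)C[C:7](CC(F)(F)F)=[O+:5][O-:8]` bears two methylene groups, and each methylene group bears a trifluoromethyl group. C7 is also double-bonded to O5, which carries a formal positive charge and is joined to the terminal oxygen O8, which carries a formal negative charge. The second reactant is the secondary amine dimethylamine, `C[NH:6]C`, in which N6 bears two methyl groups and the hydrogen H6. The right-hand side holds one molecule, `C[N:6](C)[C:7](CC(F)(F)F)(CC(F)(F)F)[O:5][OH:8]`. As drawn, from left to right, this step is an addition of an N-H bond across a carbonyl oxide.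

Two new bonds stand on the product side, C7-N6 and O8-H6. One bond is gone, N6-H6, with H6 passing from N6 to O8. The C7-O5 bond drops to a single bond. On the left, C7 has three bonded neighbours: O5 and two methylene carbons. On the right, it has four, with N6 as the new one. N6 there bears two methyl groups and C7, and it has no hydrogen. O5 and O8 have no formal charges in the product, and with the former H6 on O8 they make up a hydroperoxide group on C7. The two molecules of the left-hand side have become a single neutral adduct, which holds an amino group and a hydroperoxide group on one carbon.

The comparison is of electronic energies in the gas phase; both levels are run on one set of geometries, from B3LYP-D3(BJ)/def2-SVP; each reaction energy is taken between the separate, relaxed molecules of the two sides. From B3LYP/def2-SVP to B3LYP-D3(BJ)/def2-SVP this step's reaction energy goes from -36.1 kcal/mol to -44.7 kcal/mol: the reaction energy shifts by -8.6 kcal/mol. For this class (41 counted steps), the shift has a median of -6.8 kcal/mol, eight of ten from -8.6 kcal/mol to -5.0 kcal/mol; this step is among those counted and lies at the lower end of that span. For a further step of this class, the estimate of the reaction energy at B3LYP-D3(BJ)/def2-SVP is the value at B3LYP/def2-SVP less 6.8 kcal/mol, with a margin of 1.8 kcal/mol, that span's farthest reach from its median; it is the shift's spread that the margin measures: how near either level comes to the true value is another matter. This step by the rule: -36.1 kcal/mol less 6.8 kcal/mol comes to -42.9 kcal/mol; at B3LYP-D3(BJ)/def2-SVP the calculation gives -44.7 kcal/mol, 1.8 kcal/mol away, inside the margin; the rule aside, 8.6 kcal/mol separates the value at B3LYP/def2-SVP from the value at B3LYP-D3(BJ)/def2-SVP.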